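`COC[C@:4]1(C)[CH2:9][C:2](=O)[O:7]1`

Methyl and methoxymethyl both sit on C4, the ring carbon bonded to O7, and next to C4 stands the methylene carbon C9: `COC[C@:4]1(C)[CH2:9][C:2](=O)[O:7]1>>COC[C:4](C)=[CH2:9].O=[C:2]=[O:7]`. The step drawn here, read from left to right, is a loss of carbon dioxide from a beta-lactone ([2+2] cycloreversion to an alkene).

Notes on the reactant. It is one molecule with a four-membered ring of three carbons and one oxygen. Going round the ring: C4 bonds to C9, C9 to C2, C2 to O7, and O7 back to C4. C4 is quaternary and a stereocentre: its four neighbours are the methyl carbon, the methylene carbon of the methoxymethyl group, C9 and O7. C9 carries two hydrogens outside the ring. C2 is the carbonyl carbon, has no hydrogen, and holds an unlabelled oxygen by a double bond outside the ring. O7 is the ring oxygen of the ester, singly bonded to both C2 and C4. The ether oxygen of the methoxymethyl group stands one carbon away from C4 and keeps its bonds in this step, as do the methyl group and the unlabelled carbonyl oxygen.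

Two bonds break, on opposite edges of the ring: C9-C2 and C4-O7. The other two ring bonds stay, and each rises to a double bond: C9-C4 and O7-C2. Two molecules come out. One is an alkene, with methyl and methoxymethyl on C4 and C9 as a terminal methylene. The other is carbon dioxide, where C2 now bears two double bonds to oxygen, one of them to O7. The alkene has no stereocentre.

The geometries come from B3LYP-D3(BJ)/def2-SVP; the barriers, electronic energies in the gas phase, count from the reactant at its lowest located minimum. The barrier of this step: 39.3 kcal/mol at M06-2X/def2-TZVP; 38.7 kcal/mol at ωB97M-V/def2-TZVP; the move, -0.6 kcal/mol. The class's own record, 166 steps computed alike: a median move of -0.6 kcal/mol, eight of ten from -1.2 kcal/mol to 0.0 kcal/mol: this step lies inside that span. In eight of ten or more of these steps the class's median, added to the barrier at M06-2X/def2-TZVP, gave the barrier at ωB97M-V/def2-TZVP to within 0.6 kcal/mol: on a next step of the class computed alike allow for that much. Tried on this step: 38.7 kcal/mol expected, 38.7 kcal/mol found at ωB97M-V/def2-TZVP: off by 0.0 kcal/mol, inside the allowance.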